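`N[O:3][CH3:9].C/[CH:1]=[C:6](/C)N`

Four atoms form the ring in which the bonds change here: O3 and C9 of `N[O:3][CH3:9]`, and C1 and C6 of `C/[CH:1]=[C:6](/C)N`. The oxygen O3 carries an amino group and the methyl carbon C9. C1 and C6 share a double bond; C1 carries a methyl group and a hydrogen, and C6 carries a methyl group and an amino group. Both channels join the two molecules into one. In both, C9-O3 breaks and C6-C1 drops to a single bond. Oxygen and the methyl carbon each need a new partner, and the double bond offers two carbons, C1 and C6. That makes a fork with two branches.

Channel 1 is drawn as `N[O:3][CH3:9].C/[CH:1]=[C:6](/C)N>>C[C@@H:1]([O:3]N)[C:6](C)(N)[CH3:9]`: C9-C6 forms and O3-C1 forms. In its product, `C[C@@H:1]([O:3]N)[C:6](C)([CH3:9])N`, C6 carries two methyl groups and the amino group, and C1 carries the oxygen with its amino group. Channel 2 is drawn as `N[O:3][CH3:9].C/[CH:1]=[C:6](/C)N>>C[CH:1]([C:6](C)(N)[O:3]N)[CH3:9]`: C9-C1 forms and O3-C6 forms. In its product, `C[CH:1]([CH3:9])[C:6](C)(N)[O:3]N`, C1 carries two methyl groups, and C6 carries a methyl group, the amino group and the oxygen. Both products hold the same atoms, joined differently at C1 and C6.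

One yardstick comes in here: the bond orders are of Wiberg's kind, in the IAO basis, at B3LYP-D3(BJ)/def2-SVP on the data set's geometries. At each saddle point, how long are the three bonds that form or break? How far have the two new bonds come? How high is each barrier? And where the two saddle points differ, in which bonds do they differ?

Across the ring of O3, C9, C6 and C1, the calculation finds lengths of 2.49 Å for C9-C6 and 1.80 Å for O3-C1 and 2.09 Å for C9-O3 at the transition state of channel 1. On how far the two new bonds have come there: C9-C6 stands at 38% of its change in bond order, and O3-C1 stands at 54% of its change in bond order.

The ring of channel 2 holds the same four atoms with the partners on C1 and C6 exchanged, and the optimised structure has lengths of 2.28 Å for C9-C1 and 2.09 Å for O3-C6 and 2.08 Å for C9-O3 at the transition state of channel 2. For its two new bonds: C9-C1 stands at 44% of its change in bond order, and O3-C6 stands at 29% of its change in bond order.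

Now for the heights: barriers are counted from the separate reactants, each as the data set optimised it on its own; unless something else is named they are given in electronic energy, in the gas phase, at B3LYP-D3/TZVP. The energies are the RGD1 data set's own, at B3LYP-D3/TZVP; the set assigned each saddle point to its reaction with a trained classifier and reports no path followed from any of them at a DFT level; bond orders and charges are ours, at B3LYP-D3(BJ)/def2-SVP on the data set's geometries. Side by side, going from channel 1 to channel 2 lowers the barrier in electronic energy at B3LYP-D3/TZVP in the gas phase (above the separate reactants, each as the data set optimised it on its own) by 6.0 kcal/mol, from 68.8 kcal/mol to 62.8 kcal/mol. Channel 2 has the lower barrier of the two channels told here.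

What do the two saddle points share? On the bond that breaks in both channels, the two channels are about the same in the C9-O3 distance and the share of its change in bond order that C9-O3 has made, all at the transition state. What differs is how the new bonds stand beside it. At oxygen in channel 1, two changing bonds meet: C9-O3 at the transition state of channel 1, 2.09 Å, is longer than O3-C1, 1.80 Å. For the new carbon-carbon bond in that ring, at the transition state of channel 1, C9-C6 is less advanced than C9-O3. At oxygen in channel 2, two changing bonds meet as well: O3-C6 at the transition state of channel 2, 2.09 Å, and C9-O3, 2.08 Å, are about the same. For the new bond to oxygen in that ring, at the transition state of channel 2, C9-O3 is further along than O3-C6.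

How does each saddle point stand between its reactants and its product? The transition state is central in both channels. Each channel also has its reaction energy, set here beside the other: the reaction energy in electronic energy at B3LYP-D3/TZVP in the gas phase (between the molecules of the two sides, each as the data set optimised it on its own) on channel 2, -24.4 kcal/mol, is lower than that on channel 1, -20.5 kcal/mol.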